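Start with what is drawn. The reactant `[CH3:1][n:7]1cc[n:4][n:8]1` is a five-membered ring holding three nitrogens side by side, with a methyl group on the end nitrogen N7. The methyl carbon is C1, and H1 is one of its hydrogens. Next to N7 in the ring sits N8, a bare ring nitrogen carrying no substituent, and beyond it N4. In the product `[CH2-:1][n+:7]1cc[n:4][nH:8]1` the hydrogen has moved over. C1-H1 breaks and N8-H1 forms. What remains on N7 is a methylene carbon drawn with a negative charge, while N7 itself is drawn with a positive charge. The atoms that take part, C1, N7, N8 and H1, make a ring of four at the transition state.

What would one expect from these structures alone? The forecaster reasoned that the four-membered arrangement would force the old bond to stretch a good way before the hydrogen could come within bonding reach of the nitrogen. It therefore expected C1-H1 to change before N8-H1. The forecaster thought that the two changes would still belong to a single motion, so that the path would run in one stage through one transition state. The forecaster argued that an ordinary methyl hydrogen would get no help from its neighbours, and that the charged carbon would be supported only by the positive nitrogen beside it. It also reasoned that separating charge in the product would place it high above the reactant, and that the transition state should therefore be late. For a four-centre shift of this kind the forecaster expected a very large barrier.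

Now follow the hydrogen along the path. Two conventions are needed for that: unless something else is named, an energy here is an electronic energy at B3LYP-D3(BJ)/def2-SVP in the gas phase, and a barrier is counted from the minimum at the reactant end of the path, and bond orders are Wiberg bond orders in the IAO basis and charges are IAO charges.

The place to look is H1 between its two partners, on the way up: at 23% of the stretch of the path in which the bonds change the electronic energy at B3LYP-D3(BJ)/def2-SVP in the gas phase is 55.3 kcal/mol above the minimum at the reactant end of the path, with N8-H1 at 1.43 Å (bond order 0.26), C1-H1 at 1.47 Å (0.66).

How do the two bonds to H1 share the work? For the new bond, N8-H1 reaches half of its change at 33% of the stretch of the path in which the bonds change, and for the old one, C1-H1 reaches half of its change at 32% of that stretch. On the sequence: the blind forecast that C1-H1 would change before N8-H1 along the path does not hold: along the path C1-H1 and N8-H1 change together.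

Where is the top? The calculation gives a 70.5 kcal/mol barrier in electronic energy above the minimum at the reactant end of the path at B3LYP-D3(BJ)/def2-SVP in the gas phase. A second treatment on the same geometries gives a 71.8 kcal/mol barrier in electronic energy above the minimum at the reactant end of the path at ωB97M-V/def2-TZVP//B3LYP-D3(BJ)/def2-SVP in the gas phase. On the height: the blind forecast of 63.0 kcal/mol for the barrier in electronic energy above the minimum at the reactant end of the path at B3LYP-D3(BJ)/def2-SVP in the gas phase came out 7.5 kcal/mol too low. On the position of the top: the blind forecast that the transition state would be late holds: judged by how far the bond changes have come, the transition state is late.

Beyond the top, the thing to watch is where H1 ends up relative to C1 and what the energy is once it sits on N8. Close to the product end, at 96% of the stretch of the path in which the bonds change the electronic energy at B3LYP-D3(BJ)/def2-SVP in the gas phase is 62.8 kcal/mol above the minimum at the reactant end of the path, with N8-H1 at 1.03 Å (bond order 0.83), C1-H1 at 2.46 Å (0.04).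

That leaves the overall form of the path: the blind forecast that the path would run in one stage does not hold: the path runs in two stages through a single transition state, with no minimum between them.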